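`COC[C:6]#[N+:10][N-:1][C:3]1=[C:7]([CH3:9])CCCC1`

The bonds to make and break are H9-C6 and H9-C9 in `COC[C:6]#[N+:10][N-:1][C:3]1=[C:7]([CH3:9])CCCC1>>COC/[CH:6]=[N:10]/[N:1]=[C:3]1/CCCC[C:7]1=[CH2:9]`.

As drawn, from left to right, this step is a [1,6] shift of hydrogen from a methyl group, cis to the dipole on the far carbon of the vinyl group, to the nitrile carbon of an N-vinyl nitrile imine, giving an azine.

This shift is one of two rival steps of this nitrile imine, and this calculation does not show it to beat the other, ring closure to a 4H-pyrazole.

What does the reactant carry at its reacting atoms? C6 is the nitrile carbon, drawn with a triple bond to N10, and it bears a methoxymethyl group. N10 carries the formal positive charge and N1 the formal negative charge. N1 is bonded to C3, a member of a six-membered carbon ring.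

Where does the hydrogen start? H9 is one of the three hydrogens of the methyl carbon C9, which stands on C7. C7 is double-bonded to C3 in the ring, and four methylene groups link C7 back to C3.

What is new in the product? H9-C6 forms and H9-C9 breaks. C9-C7 rises to a double bond, giving a methylene group on the ring. C3-N1 rises to a double bond, and C7-C3 drops to a single bond. N10-C6 is drawn double there, and C6 bears the former H9 beside the methoxymethyl group. The formal charges on N10 and N1 are gone.

Counted from the reactant at its lowest located minimum: electronic energies, gas phase, geometries from B3LYP-D3(BJ)/def2-SVP throughout.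

This step's barrier reads 26.7 kcal/mol at B3LYP-D3(BJ)/def2-SVP and 27.0 kcal/mol at B3LYP-D3(BJ)/def2-TZVP, a move by +0.3 kcal/mol.

In its class, 99 steps computed alike, the same change comes to +0.5 kcal/mol in the median and to between +0.3 kcal/mol and +1.0 kcal/mol in eight of ten: this step lies at the lower edge of that span.

A small median move, +0.5 kcal/mol: the allowance is what to mind; what carries over to a next step computed alike is the barrier at B3LYP-D3(BJ)/def2-SVP plus the class's median, with an allowance of 0.5 kcal/mol, as an estimate of the barrier at B3LYP-D3(BJ)/def2-TZVP: the sum lay that near in eight of ten or more of the steps counted.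

Left as it stands, this step's 26.7 kcal/mol at B3LYP-D3(BJ)/def2-SVP lies 0.3 kcal/mol from its barrier at B3LYP-D3(BJ)/def2-TZVP; the sum with the median, 27.2 kcal/mol, is 0.2 kcal/mol off, within the allowance.

This step belongs to the 99 steps counted.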